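A: In `C[C:3]1=[CH:9][C:6](=O)[C@@:4]1(C)Br>>C/[C:3]([CH:9]=[C:6]=O)=[C:4](/C)Br`, the one bond to break is C6-C4, and no bond has to be made between atoms that stood apart.

B: And the other ring bonds?

A: C6-C9 rises to a double bond. C3-C4 rises to a double bond as well. C9-C3 drops to a single bond.

B: What does the reactant look like before any of that?

A: The reactant is a four-membered ring that holds a ketone and one carbon-carbon double bond. C3 and C9 share that double bond, C6 carries the carbonyl oxygen, and C4 is the saturated ring carbon, joined to both C6 and C3.

B: Which substituents stand on which atom?

A: C3 bears a methyl group and C9 a hydrogen. C4 bears a methyl group and a bromine, and it is drawn as a stereocentre.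

B: Does the bromine leave C4?

A: It does not. The bromine and the methyl group are bonded to C4 on both sides of the arrow, and the oxygen is bonded to C6 on both sides.

B: Then what does the open chain look like?

A: C4 and C3 are now the two carbons of an alkene, and C4 is a stereocentre no longer. C9 links C3 to C6, and C6 is the middle carbon of a ketene, doubly bonded to C9 and to the oxygen.

B: How does the product's alkene stand as drawn?

A: The two methyl groups are trans across C3-C4. The bromine therefore shares its side with the methyl group on C3, and the ketene chain at C9 shares its side with the methyl group on C4.

B: So nothing enters and nothing leaves?

A: Nothing does: reactant and product are isomers, and the ring is the one thing that is gone.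

B: Energies are electronic, at B3LYP-D3(BJ)/def2-SVP; the barrier is counted from the minimum at the reactant end of the path; each number in a solvent rests on single points at the gas-phase geometries and is set against the gas phase; 0.5 kcal/mol or less counts as about the same.

A: The calculation gives this ring opening a barrier of 27.5 kcal/mol in the gas phase.

B: With the conductor-like model, acetonitrile raises the barrier by 2.1 kcal/mol; toluene raises it by 1.1 kcal/mol.

A: With SMD, acetonitrile raises the barrier by 2.3 kcal/mol; toluene raises it by 1.3 kcal/mol.

B: Which of the two continuum models is used, the conductor-like one or SMD, moves the barrier by no more than 0.5 kcal/mol for either solvent.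

A: By charge is meant the IAO charge.

B: The labelled atoms are C3, C9, C6 and C4, the carbons of the ring as drawn, and at them C6-C4 breaks, C6-C9 and C3-C4 rise to double bonds, and C9-C3 drops to a single bond.

A: Signs aside, the labelled atoms bear 0.20 e more charge at the transition state than at the reactant end of the path.

B: Of every 100 steps computed alike whose labelled atoms bear over 0.10 e more charge, signs aside, at the transition state, acetonitrile in the conductor-like model lowers the barrier in 64, leaves it about the same in 21 and raises it in 15: this step is one of the 15 with the higher barrier; in SMD acetonitrile raises this step's barrier.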